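Let us put the step on the board and read it from left to right: `C[C:5](C)(/[CH:2]=[CH:6]/Cl)[O:8][C:1](C(F)(F)F)=[NH:4]>>C[C:5](C)=[CH:2][C@@H:6](Cl)[NH:4][C:1](C(F)(F)F)=[O:8]`.

The forecaster reasoned that the bond from O8 to C5 should be weak, since C5 is a tertiary carbon with two methyl groups. The step drawn here, read from left to right, is a [3,3]-sigmatropic rearrangement of an allylic imidate to an amide (the Overman type).

Let us read the drawing with care. C5 carries the two methyl groups and O8, C1 carries the trifluoromethyl group, and C6 carries the chlorine. The atoms O8, C5, C2, C6, N4 and C1 are the six that take part. N4-C6 forms and O8-C5 breaks. C1-O8 rises to a double bond while N4-C1 drops to a single bond. C5-C2 rises to a double bond and C2-C6 drops to a single bond.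

Now we follow the forecaster further. The forecaster expected the breaking carbon-oxygen bond to be stretched beyond the forming carbon-nitrogen bond at the transition state. The forecaster argued that the trifluoromethyl group on C1 should pull electron density from N4, and it reasoned that this weaker nucleophile should raise the barrier somewhat. The forecaster expected the chlorine on C6 to stabilize the partial positive charge that would develop at that carbon. The forecaster judged the driving force strong, since a carbonyl would form and the product alkene would be trisubstituted. That strength should keep the transition state from lying late. The forecaster concluded that the transition state would be central, with neither bond extreme.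

Now we open the calculation. At the transition state the reacting atoms form a ring of six atoms, in a chair. How long are the two changing bonds there? For the forming bond, the optimised structure has N4-C6 measuring 2.25 Å at the transition state. The forecast of 2.15 Å for N4-C6 came out 0.10 Å too short, which counts as a hit. Next comes the breaking bond, with O8-C5 measuring 1.47 Å at the reactant end of the path and O8-C5 measuring 2.11 Å at the transition state. The forecast of 2.30 Å for O8-C5 came out 0.19 Å too long. The guess that the breaking bond would be stretched beyond the forming bond does not hold: O8-C5 is shorter than N4-C6 at the transition state.

We turn to the energies. What follows is electronic energy at ωB97M-V/def2-TZVP on geometries from B3LYP-D3(BJ)/def2-SVP in the gas phase, with each barrier counted from the reactant at its lowest located minimum, wherever nothing else is named. For the step as a whole, we write down a reaction energy that comes to -18.6 kcal/mol between the reactant and the product, each at its lowest located minimum, in electronic energy at ωB97M-V/def2-TZVP//B3LYP-D3(BJ)/def2-SVP in the gas phase. How high is the climb? The calculation gives a 32.3 kcal/mol barrier above the reactant at its lowest located minimum, in electronic energy at ωB97M-V/def2-TZVP//B3LYP-D3(BJ)/def2-SVP in the gas phase. The blind forecast of 26.0 kcal/mol for the barrier in electronic energy above the reactant at its lowest located minimum at ωB97M-V/def2-TZVP//B3LYP-D3(BJ)/def2-SVP in the gas phase came out 6.3 kcal/mol too low.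

Our last question concerns the bonds themselves. Charges are IAO charges and bond orders are Wiberg bond orders in the IAO basis, at B3LYP-D3(BJ)/def2-SVP. Around the ring, the saddle point carries N4-C6 with a bond order of 0.26 at the transition state and O8-C5 with a bond order of 0.26. In the imidate part we read C1-O8 with a bond order of 1.41 and N4-C1 with a bond order of 1.56. In the carbon chain we read C5-C2 with a bond order of 1.36 and C2-C6 with a bond order of 1.49. On the oxygen we can set a charge of -0.34 e on O8 at the reactant end of the path beside a charge of -0.48 e on O8 at the transition state. The path has a single stage, and along the path O8-C5 changes before N4-C6. Let us write the progress of the two bonds next to each other. N4-C6 has made 25% of its change in bond order at the transition state, and O8-C5 has made 69% of its change in bond order. The two forming and breaking bonds have made 47% of their change in bond order on average, and the calculation adds a synchronicity of 0.53 at the transition state. The blind forecast that the transition state would be central holds: the transition state is central.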